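Notes to self on the vinyl shift, starting at the reactant end of the path, where every bond still stands as drawn. The reactant is `C=[CH:5][N@@H+:3]([C@H](C)N)[C-:4]=[CH2:6]`. N3 is the ammonium centre with a positive formal charge and four substituents: one hydrogen, the carbon that carries a methyl and an amino group, the vinyl group attached through C5, and the carbanionic carbon C4. C4 holds the negative formal charge and is double-bonded to the terminal methylene C6. C4 and C5 are both bonded to N3, and there is no bond between them at this end.

The product is `C=[CH:5][C:4](=[CH2:6])[NH:3]C(C)N`. Here C5 is attached to C4, and N3 is a neutral amine nitrogen that keeps its hydrogen, C4 and the aminoethyl carbon. Both formal charges are gone. Reading the two drawings against each other: C4-C5 forms and N3-C5 breaks. The vinyl group moves from the nitrogen to the neighbouring carbon, and the carbon skeleton ends as a chain of four carbons with two double bonds, the nitrogen sitting on C4.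

Questions to carry along the path. How high is the barrier? Where in the stretch of bond change does the transition state lie? Do the two bonds change at once, or one after the other, and if so which goes ahead?

Two conventions, so that I do not trip over them when rereading. For the bonding measure, by bond order is meant the Wiberg bond order in the IAO basis. For the energetics, energies are given in electronic energy at B3LYP-D3(BJ)/def2-SVP in the gas phase, unless something else is named, and a barrier is counted from the minimum at the reactant end of the path.

Now the walk. The place to begin is the start of the stretch, and the things to look at are the distance between C4 and C5 and the state of the bond from N3 to the vinyl carbon. The calculation finds that at 3% of the stretch of the path in which the bonds change the electronic energy at B3LYP-D3(BJ)/def2-SVP in the gas phase is 16.5 kcal/mol above the minimum at the reactant end of the path, with C4-C5 at 2.15 Å (bond order 0.11), N3-C5 at 1.46 Å (0.95).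

Next thing to find is the top of the profile. As for its position, the transition state comes at 38% of the stretch of the path in which the bonds change. The height of that top comes out as a 27.7 kcal/mol barrier in electronic energy above the minimum at the reactant end of the path at B3LYP-D3(BJ)/def2-SVP in the gas phase. A single-point energy on the same geometries gives a 32.1 kcal/mol barrier in electronic energy above the minimum at the reactant end of the path at ωB97M-V/def2-TZVP//B3LYP-D3(BJ)/def2-SVP in the gas phase.

Beyond the top, look again at the same pair of bonds, and compare the two lengths and the two bond orders side by side. In the computed path, at 49% of the stretch of the path in which the bonds change the electronic energy at B3LYP-D3(BJ)/def2-SVP in the gas phase is 24.8 kcal/mol above the minimum at the reactant end of the path, with C4-C5 at 1.64 Å (bond order 0.79), N3-C5 at 1.63 Å (0.59).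

That leaves the question of sequence for the vinyl transfer. On that, along the path N3-C5 lags behind C4-C5.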